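The bonds to make and break sit in the diene `Br[C:6]([CH:5]=[CH2:7])=[CH2:9]`, with C9 and C7 as its two methylene ends, and in the dienophile `CC(C)(C)[C:1](c1ccccc1)=[S:2]`, with the double bond C1-S2. C1-S2 drops to a single bond. C9-C6 and C5-C7 each drop to a single bond as well, and C6-C5 gains double-bond character. Nothing is drawn as breaking outright. Two new bonds form, one at C1 and one at S2, and a six-membered ring closes.

The fork: which end of the diene goes to which end of the dienophile? One way, C9-C1 and C7-S2 form: `Br[C:6]([CH:5]=[CH2:7])=[CH2:9].CC(C)(C)[C:1](c1ccccc1)=[S:2]>>CC(C)(C)[C@:1]1(c2ccccc2)[CH2:9][C:6](Br)=[CH:5][CH2:7][S:2]1`. Here sulfur lands on C7, the methylene end attached to C5. The other way, C7-C1 and C9-S2 form: `Br[C:6]([CH:5]=[CH2:7])=[CH2:9].CC(C)(C)[C:1](c1ccccc1)=[S:2]>>CC(C)(C)[C@@:1]1(c2ccccc2)[CH2:7][CH:5]=[C:6](Br)[CH2:9][S:2]1`. Here sulfur lands on C9, directly attached to C6. Note for later: C6 carries the bromine, and that bromine is the inner substituent in the path names. Each way of connecting comes in two shapes, endo and exo, with phenyl as the reference group. That makes four paths: exo sulfur opposite inner substituent, endo sulfur opposite inner substituent, endo sulfur near inner substituent, exo sulfur near inner substituent. The opposite pair makes C9-C1 and C7-S2, the near pair C7-C1 and C9-S2.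

Open points: how far has each new bond come at each transition state? Are the two new bonds of a path equally far along? How high is each barrier from the common start? Can the four paths be separated at all?

Definition to keep in mind for the progress figures: by bond order is meant the Wiberg bond order in the IAO basis, at B3LYP-D3(BJ)/def2-SVP. Definition for the heights: energies are given in electronic energy at ωB97M-V/def2-TZVP//B3LYP-D3(BJ)/def2-SVP in the gas phase and a barrier is counted from the separated molecules, unless something else is named.

Start with the exo sulfur opposite inner substituent path. C9-C1 has made 24% of its change in bond order at the transition state of the exo sulfur opposite inner substituent path, and C7-S2 has made 53% of its change in bond order. This path has a barrier of 14.1 kcal/mol in electronic energy above the separated molecules at ωB97M-V/def2-TZVP//B3LYP-D3(BJ)/def2-SVP in the gas phase on the exo sulfur opposite inner substituent path.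

Same connections, other shape: C9-C1 has made 34% of its change in bond order at the transition state of the endo sulfur opposite inner substituent path, and C7-S2 has made 34% of its change in bond order. The calculation comes to a barrier of 15.8 kcal/mol in electronic energy above the separated molecules at ωB97M-V/def2-TZVP//B3LYP-D3(BJ)/def2-SVP in the gas phase on the endo sulfur opposite inner substituent path.

Now the near pair, endo shape. C7-C1 has made 32% of its change in bond order at the transition state of the endo sulfur near inner substituent path, and C9-S2 has made 40% of its change in bond order. This one shows a barrier of 16.1 kcal/mol in electronic energy above the separated molecules at ωB97M-V/def2-TZVP//B3LYP-D3(BJ)/def2-SVP in the gas phase on the endo sulfur near inner substituent path.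

Then the exo shape of the near pair. C7-C1 has made 23% of its change in bond order at the transition state of the exo sulfur near inner substituent path, and C9-S2 has made 53% of its change in bond order. Here the optimised saddle point has a barrier of 14.9 kcal/mol in electronic energy above the separated molecules at ωB97M-V/def2-TZVP//B3LYP-D3(BJ)/def2-SVP in the gas phase on the exo sulfur near inner substituent path.

Now the barriers side by side, beginning with the two exo paths: the barrier in electronic energy above the separated molecules at ωB97M-V/def2-TZVP//B3LYP-D3(BJ)/def2-SVP in the gas phase of the exo sulfur near inner substituent path and that of the exo sulfur opposite inner substituent path lie 0.8 kcal/mol apart, which counts as about the same. The exo sulfur opposite inner substituent path and the exo sulfur near inner substituent path lie too close to name a winner. Next, the two endo paths: the barrier in electronic energy above the separated molecules at ωB97M-V/def2-TZVP//B3LYP-D3(BJ)/def2-SVP in the gas phase on the endo sulfur near inner substituent path, 16.1 kcal/mol, and that on the endo sulfur opposite inner substituent path, 15.8 kcal/mol, are about the same. Within the opposite pair, the barrier in electronic energy above the separated molecules at ωB97M-V/def2-TZVP//B3LYP-D3(BJ)/def2-SVP in the gas phase on the exo sulfur opposite inner substituent path, 14.1 kcal/mol, is lower than that on the endo sulfur opposite inner substituent path, 15.8 kcal/mol. Across the whole set, the calculation shows a range of 2.0 kcal/mol between the lowest and the highest value of the barrier in electronic energy above the separated molecules at ωB97M-V/def2-TZVP//B3LYP-D3(BJ)/def2-SVP in the gas phase in the series.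

What separates the four transition states? Question one: how evenly do the two bonds form? In rising order of the synchronicity at the transition state: the exo sulfur near inner substituent path, 0.61, and the exo sulfur opposite inner substituent path, 0.63, about the same; the endo sulfur near inner substituent path, 0.89; the endo sulfur opposite inner substituent path, 1.00. Question two: which bond has come further, path by path? At the transition state of the exo sulfur opposite inner substituent path, C7-S2 is further along than C9-C1, and C9-S2 is further along than C7-C1 at the transition state of the exo sulfur near inner substituent path. For the endo shape of the opposite pair, C9-C1 and C7-S2 are about equally far along at the transition state of the endo sulfur opposite inner substituent path.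

Question three: how much has happened overall? Lumping both forming bonds into one figure for the exo shapes, the two forming bonds have made 39% of their change in bond order on average at the transition state of the exo sulfur opposite inner substituent path, and the two forming bonds have made 38% of their change in bond order on average at the transition state of the exo sulfur near inner substituent path. For the endo shapes, the two forming bonds have made 34% of their change in bond order on average at the transition state of the endo sulfur opposite inner substituent path, and the two forming bonds have made 36% of their change in bond order on average at the transition state of the endo sulfur near inner substituent path. And where do the saddle points sit along the path? The transition state is early in all four paths.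

Last, the products. The opposite pair ends in `CC(C)(C)[C@]1(c2ccccc2)CC(Br)=CCS1`, the near pair in `CC(C)(C)[C@@]1(c2ccccc2)CC=C(Br)CS1`. What does each path give back? In rising order of the reaction energy in electronic energy between the separate, relaxed molecules of the two sides at ωB97M-V/def2-TZVP//B3LYP-D3(BJ)/def2-SVP in the gas phase: the endo sulfur opposite inner substituent path, -41.3 kcal/mol, and the exo sulfur opposite inner substituent path, -41.3 kcal/mol, about the same; the endo sulfur near inner substituent path, -35.9 kcal/mol, and the exo sulfur near inner substituent path, -35.9 kcal/mol, about the same.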